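`C[C:4](=O)[O:8]/[CH:1]=[C:6](/CC#N)[C:3](C)=[O:9]>>C[C:4](=O)[O:9]/[C:3](C)=[C:6](/CC#N)[CH:1]=[O:8]`

`CC/[C:6](=[CH:1]/[O:8][C:4](C)=O)[C:3](C)=[O:9]>>CC/[C:6]([CH:1]=[O:8])=[C:3](\C)[O:9][C:4](C)=O`

Taken from left to right as drawn, each of the two reactions is a 1,5-shift of an acyl group between the two oxygens of an enol ester of a 1,3-dicarbonyl compound.

Both members share one frame: a five-atom chain O8, C1, C6, C3, O9, with a methyl group on C3 and an acetyl group whose carbonyl carbon is C4. On the left-hand side of each reaction, C4 is bound to O8, C1 is double-bonded to C6, and C3 is a ketone carbon double-bonded to O9. On the right-hand side, C4 is bound to O9, C3 is double-bonded to C6, and C1 is an aldehyde carbon double-bonded to O8. The right-hand side has the new bond O9-C4, and O8-C4 is lost. In the same change, C1-O8 rises to a double bond and C3-C6 rises to a double bond, while C6-C1 drops to a single bond and O9-C3 drops to a single bond. The one changed group stands on C6. On both sides it is bound directly to that atom of C3-C6 and C6-C1, two bonds from each of O8 and O9 and three from C4. Within the group, a methylene carbon joins C6 to the cyano group in the cyanomethyl member and to a methyl group in the ethyl member.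

A difference of 1.0 kcal/mol or less is too close to call; above that, the lower reaction energy is the more negative or less positive one; one definition serves both members: right-hand side less left-hand side, taken between the reactant and the product, each at its lowest located minimum; the same structures, those optimised at B3LYP-D3(BJ)/def2-SVP, are used at both levels; what is compared throughout is the electronic reaction energy in the gas phase.

The cyanomethyl member's reaction energy at B3LYP-D3(BJ)/def2-SVP amounts to 3.8 kcal/mol, the ethyl member's to 4.5 kcal/mol: a difference of 0.7 kcal/mol, too close to call.

At B3LYP-D3(BJ)/def2-TZVP, 3.5 kcal/mol is computed as the reaction energy of the cyanomethyl member, 4.7 kcal/mol as that of the ethyl member; the two differ by 1.2 kcal/mol, with the cyanomethyl member the lower.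

The ethyl member's reaction energy less the cyanomethyl member's equals the energy of an exchange on paper, in which the ethyl member's reaction runs forwards and the cyanomethyl member's backwards.

Putting B3LYP-D3(BJ)/def2-TZVP in place of B3LYP-D3(BJ)/def2-SVP shifts the cyanomethyl member's reaction energy by -0.3 kcal/mol and the ethyl member's by +0.2 kcal/mol; the difference reads +0.7 kcal/mol at B3LYP-D3(BJ)/def2-SVP and +1.2 kcal/mol at B3LYP-D3(BJ)/def2-TZVP and so changes by 0.5 kcal/mol.

For this class the count runs over 309 pairs, which draw on 233 reactions: signs aside, the median is 0.4 kcal/mol for a reaction energy's shift and 0.2 kcal/mol for a difference's change, and 1.0 kcal/mol bounds the change in eight pairs out of ten; 83 pairs can be ranked at B3LYP-D3(BJ)/def2-SVP, and at B3LYP-D3(BJ)/def2-TZVP the ranking is unchanged in 58, reversed in none and lost, as too close, in 25; this pair is one of the pairs counted for the class.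

In the case of one more pair from this class, the difference at B3LYP-D3(BJ)/def2-TZVP can be put equal to the one at B3LYP-D3(BJ)/def2-SVP, a rule that is off by 1.0 kcal/mol or less eight times out of ten; in 58 of the 83 ranked pairs the lower member stays the same; for a single reaction energy the median shift is 0.4 kcal/mol: at least twice a difference's 0.2 kcal/mol; what is measured is the change of level, not the error of either level.

Held against that rule, this pair's difference changes by 0.5 kcal/mol, within the rule's 1.0 kcal/mol; and a ranking is possible at B3LYP-D3(BJ)/def2-TZVP (the cyanomethyl member lower) but not at B3LYP-D3(BJ)/def2-SVP.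

How often such an estimate holds was counted on some computed cases of the class; for further cases it may hold less often.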